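Notes on this step: `C[C:2]1=[C:4](c2ccco2)[CH2:7]C[CH2:9]1>>C[C:2]1=[CH:9]C[CH:7]=[C:4]1c1ccco1.[H][H]`.

To the forecaster, the first thing these structures would suggest was one concerted move needing no catalyst. Reading the drawing: H7 is on C7 and H9 on C9. C7 is bound to C4, C9 is bound to C2, and C2 and C4 share the ring double bond. C2 carries the methyl group and C4 carries the furan ring. The ring has five atoms: C2, C4, C7, C9 and one methylene carbon between C7 and C9. That methylene carbon stays untouched in the drawing. The second product is dihydrogen, so the two hydrogens must meet. H7-H9 forms, H7-C7 and C9-H9 break, C7-C4 and C2-C9 rise to double bonds, and C4-C2 drops to a single bond.

The step drawn here, read from left to right, is a loss of dihydrogen from a five-membered ring (a 1,4-elimination across the ring).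

The forecaster pictured the double bond shifting outward as the two carbon-hydrogen bonds stretched, with the hydrogens joining as they left. The forecaster reasoned that the whole cost would be carried by two strong carbon-hydrogen bonds breaking. It judged that the hydrogen-hydrogen bond, which it mistook for a weak one but which is stronger than either of these allylic carbon-hydrogen bonds, would be only partly formed at the saddle point, and that this would repay the cost only in part. It expected no special stabilization to reward the saddle point. The forecaster thought the methyl and furyl groups would help the developing diene slightly, and it expected them to take no direct part. It reasoned that the five-membered ring would hold the two leaving hydrogens close to the geometry the move needs. From this balance the forecaster inferred a barrier figure of its own.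

For the geometry, the forecaster reasoned from similar hydrogen-transfer saddles. It expected H7-C7 to be clearly stretched and H7-H9 to be a contact on its way to a bond. It concluded that bond breaking and bond making would be comparably advanced, and that the saddle point would lie central on the path.

Now the calculation, starting with the energies. Convention for everything below: unless something else is named, barriers are counted from the minimum at the reactant end of the path and given in free energy (harmonic, 1 atm), in the gas phase, at ωB97M-V/def2-TZVP//B3LYP-D3(BJ)/def2-SVP. For the step as a whole, the calculation assigns a 23.3 kcal/mol reaction energy at ωB97M-V/def2-TZVP//B3LYP-D3(BJ)/def2-SVP in the gas phase, in free energy (harmonic, 1 atm), between the minima at the two ends of the path. How high is the climb? It comes out as a barrier of 61.0 kcal/mol at ωB97M-V/def2-TZVP//B3LYP-D3(BJ)/def2-SVP in the gas phase, in free energy (harmonic, 1 atm), above the minimum at the reactant end of the path. The blind forecast of 62.0 kcal/mol for the barrier in free energy (harmonic, 1 atm) above the minimum at the reactant end of the path at ωB97M-V/def2-TZVP//B3LYP-D3(BJ)/def2-SVP in the gas phase turned out 1.0 kcal/mol too high, which counts as a hit.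

Next, the saddle point itself, bond by bond. The bond to H7 starts with an H7-C7 distance of 1.11 Å at the reactant end of the path. The optimised saddle has an H7-C7 distance of 1.56 Å at the transition state. The forecast of 1.50 Å for H7-C7 turned out 0.06 Å too short, which counts as a hit. On the other side of the ring, the calculation starts from a C9-H9 distance of 1.11 Å at the reactant end of the path and arrives at a C9-H9 distance of 1.60 Å at the transition state. C9-H9 at the transition state, 1.60 Å, is longer than H7-C7, 1.56 Å. For the two hydrogens, the path ends with an H7-H9 distance of 0.76 Å at the product end of the path. The saddle has an H7-H9 distance of 0.99 Å at the transition state. The forecast of 1.00 Å for H7-H9 turned out 0.01 Å too long, which counts as a hit.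

How far have the bonds come at that point? Charges are IAO charges and bond orders are Wiberg bond orders in the IAO basis, at B3LYP-D3(BJ)/def2-SVP. The two bonds to carbon stand at H7-C7 with a bond order of 0.40 at the transition state and C9-H9 with a bond order of 0.38, and the bond between the hydrogens has H7-H9 with a bond order of 0.49. Inside the ring, the computed saddle has C7-C4 with a bond order of 1.33, C2-C9 with a bond order of 1.39 and C4-C2 with a bond order of 1.37.

Charges are worth a line too. H7 goes from a charge of 0.12 e on H7 at the reactant end of the path to a charge of 0.01 e on H7 at the transition state. H9 goes from a charge of 0.12 e on H9 at the reactant end of the path to a charge of 0.00 e on H9 at the transition state. Its carbon, C9, carries a charge of -0.24 e on C9 at the reactant end of the path and then a charge of -0.16 e on C9 at the transition state. C7 carries a charge of -0.24 e on C7 at the reactant end of the path and then a charge of -0.16 e on C7 at the transition state.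

Progress, bond by bond: H7-C7 has made 57% of its change in bond order. C9-H9 has made 60% of its change in bond order. At the transition state, C9-H9 and H7-C7 are about equally far along. H7-H9 has made 49% of its change in bond order at the transition state. The three forming and breaking bonds have made 55% of their change in bond order on average. The three bonds share a synchronicity of 0.94 at the transition state. Along the path the bonds change in one stage. Where on the path does the saddle point lie? The blind forecast that the transition state would be central holds: the saddle point is central.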